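Let us put the reactant on the board: `O=[C:1]1CN[CH:3]=[N:8][O:6]1`. It is a six-membered ring. Going round from C1, which carries an exocyclic oxygen, we pass a methylene carbon, a nitrogen bearing hydrogen, then C3, then N8, then O6, and O6 is bonded to C1 again. C3 and N8 are drawn with a double bond between them.

Now the product, `O=[C:1]1CN[CH:3]2[N:8]1[O:6]2`. Here C3, N8 and O6 make a three-membered ring, and N8 is attached directly to C1, so a five-membered ring is fused to the small one. Reading the two drawings against one another, N8-C1 forms, C3-O6 forms, and C1-O6 breaks. The C3-N8 bond drops to a single bond. The reacting atoms C1, O6, N8 and C3 form a ring of four atoms at the transition state.

Before we look at this saddle point itself, what can a set of related reactions tell us about it, and what makes them related?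

The class is defined by the bonds that form, break and change their bond order (N8-C1 and C3-O6 form, C1-O6 breaks, and C3-N8 changes its bond order), by one reactant molecule and by the RGD1 data set, computed anew at B3LYP-D3(BJ)/def2-SVP; nothing else is shared by rule. The numbers of the class are counted over 47 of the reactions of this class from the RGD1 data set that we have computed anew, each with a path of our own that joins its two ends.

We begin with geometry. How stretched is the breaking bond across that set? The transition states there show a median C1-O6 length of 2.18 Å at the transition states of the class, with a 10th-percentile C1-O6 length of 1.67 Å. For the closing carbon-oxygen contact we have a 90th-percentile C3-O6 length of 2.02 Å.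

What does the card then say for our own molecule, bond by bond? For the new bond to nitrogen, the class card's estimate of 2.21 Å for N8-C1 at the transition state, made without this reaction, came out 0.69 Å too long. For the oxygen closing onto C3, the class card's estimate of 1.71 Å for C3-O6 at the transition state, made without this reaction, came out 0.44 Å too short. For the bond that opens, the class card's estimate of 2.18 Å for C1-O6 at the transition state, made without this reaction, came out 0.52 Å too long. The optimised saddle point itself has lengths of 1.52 Å for N8-C1 and 2.15 Å for C3-O6 and 1.66 Å for C1-O6 at the transition state.

Which of these three changes has come further? A word on the yardstick: the bond orders are of Wiberg's kind, in the IAO basis, at B3LYP-D3(BJ)/def2-SVP. By that yardstick, N8-C1 is further along than C3-O6 at the transition state, and at the transition state, C1-O6 is less advanced than N8-C1. Between the two bonds to oxygen, at the transition state, C3-O6 is less advanced than C1-O6. As for the place on the path, the transition state is central.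

Now we may ask how high the climb is. The convention comes once: what follows is electronic energy at ωB97M-V/def2-TZVP on geometries from B3LYP-D3(BJ)/def2-SVP in the gas phase wherever nothing else is named, with each barrier counted from the minimum at the reactant end of the path.

The anchor we start from is a median barrier of the class of 63.2 kcal/mol in electronic energy above the minimum at the reactant end of the path. Toward the bottom of the spread we find a 10th-percentile barrier of the class of 49.1 kcal/mol.

How good is such a card at guessing one of its own? Its test gives a mean absolute error of 12.3 kcal/mol for the card's own estimate of the barrier in electronic energy (the median of the other members), each member left out in turn, and for 2% of the members the left-out estimate lies within two kcal/mol of the calculated barrier.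

For our ring, the class card's estimate of 64.5 kcal/mol for the barrier in electronic energy above the minimum at the reactant end of the path at ωB97M-V/def2-TZVP//B3LYP-D3(BJ)/def2-SVP in the gas phase, made without this reaction, came out 2.6 kcal/mol too high.

What does the rearrangement cost from end to end? Between reactant and bicyclic product we obtain a reaction energy of 23.6 kcal/mol in electronic energy between the minima at the two ends of the path at ωB97M-V/def2-TZVP//B3LYP-D3(BJ)/def2-SVP in the gas phase. And for the climb itself the calculation finds a 61.9 kcal/mol barrier in electronic energy above the minimum at the reactant end of the path at ωB97M-V/def2-TZVP//B3LYP-D3(BJ)/def2-SVP in the gas phase.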